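Which bonds change in the step `CCOC(=O)[C:1]#[N+:3][S-:8].CS[CH:6]=[CH2:2]>>CCOC(=O)[C:1]1=[N:3][S:8][C@@H:6](SC)[CH2:2]1`, and how high is its barrier?

On the left stands `CCOC(=O)[C:1]#[N+:3][S-:8]`. C1 carries the ethyl ester group and is joined by a triple bond to N3, and N3 is joined by a single bond to S8. N3 bears a formal positive charge and S8 a formal negative charge, so the molecule as a whole is neutral. S8 has N3 as its one neighbour, which makes S8 one end of the chain of three atoms C1, N3, S8, with C1 as the other end. The second partner is `[CH2:2]=[CH:6]SC`. Its double bond runs between C6 and C2. C6 carries one hydrogen and the methylthio group, and C2 is a methylene end with two hydrogens.

The product `CCOC(=O)[C:1]1=[N:3][S:8][C@@H:6](SC)[CH2:2]1` shows how these ends are paired. Its ring has five members: three carbons, one nitrogen and one sulfur. Going round the ring, C1 has a double bond to N3, N3 a single bond to S8, S8 a single bond to C6, C6 a single bond to C2, and C2 a single bond to C1. The two ends of the chain have thus added across the double bond of the second partner: C1 has taken the methylene end C2, and S8 has taken C6, the carbon with the methylthio group. C6 now holds two sulfur atoms, S8 of the ring and the sulfur of the methylthio group, along with its hydrogen, and it is a stereocentre as drawn. The ester group stays on C1. The product carries no formal charges: N3 and S8 are both neutral as drawn. What remains is the height of the barrier to this pairing.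

Energies are electronic, at B3LYP-D3(BJ)/def2-SVP; the barrier is counted from the complex of the two partners; each number in a solvent rests on single points at the gas-phase geometries and is set against the gas phase; 0.5 kcal/mol or less counts as about the same. The calculation finds a barrier of 8.1 kcal/mol in the gas phase. For acetonitrile, the conductor-like model lowers the barrier by 0.7 kcal/mol; SMD lowers it by 0.7 kcal/mol. For toluene, the conductor-like model lowers the barrier by 0.3 kcal/mol; SMD lowers it by 0.2 kcal/mol: both count as about the same as in the gas phase. In the conductor-like model the barrier comes out about the same in acetonitrile and in toluene: 0.4 kcal/mol apart. By charge is meant the IAO charge. As drawn, the labelled atoms are C1, N3 and S8 of the ester-bearing partner and C6 and C2 of the sulfide partner; at them, C1-C2 and S8-C6 form, C1-N3 drops to a double bond and C2-C6 drops to a single bond. Signs aside, the labelled atoms bear about as much charge at the transition state as at the reactant end of the path. Take 100 steps computed alike whose labelled atoms bear about as much charge, signs aside, at the transition state: acetonitrile in the conductor-like model lowers the barrier in 47 of them, leaves it about the same in 35 and raises it in 18; this step is among the 47 with the lower barrier; in SMD acetonitrile lowers this step's barrier.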